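In `CCOC[CH2:6][C:4](=O)[CH:8]=[N+:3]=[N-:1]>>CCOC[CH2:6][CH:8]=[C:4]=O.[N:3]#[N:1]`, C6-C8 forms. C6-C4 breaks, and C8-N3 breaks. As drawn, from left to right, this step is a Wolff rearrangement. The reactant is an open-chain alpha-diazo ketone. Its carbonyl carbon C4 carries the carbonyl oxygen and has two carbon neighbours, C6 and C8. C6 is a methylene carbon, and its other neighbour is a second methylene group, which bears the ethoxy group through the ether oxygen. None of the bonds of the ethoxy group changes. C8 carries one hydrogen and is bonded to C4 and to N3. In the diazo group C8 is doubly bonded to N3 and N3 is doubly bonded to N1. N3 bears the formal positive charge and N1 the formal negative charge, so the molecule as a whole is neutral. Two molecules stand on the right of the arrow. One is dinitrogen, made of N3 and N1, with a triple bond between these two atoms and a formal charge on neither. The other is a ketene. In it the new C6-C8 bond joins the methylene carbon and its ethoxy-bearing chain to C8, and C4-C8 rises to a double bond. C6 keeps its two hydrogens and C8 keeps its one hydrogen, and C4 now bears C8 and the carbonyl oxygen as its two neighbours. In this class one molecule passes through the saddle point; level, geometries and harmonic frequencies: B3LYP-D3(BJ)/def2-SVP, gas phase; both barriers count from the reactant at its lowest located minimum. Zero-point energy is what a molecule's vibrations keep at absolute zero; a barrier takes in its change from starting point to saddle point. A correction of -3.8 kcal/mol leads from 44.3 kcal/mol in electronic energy to 40.5 kcal/mol with zero-point energy. In the 104 reactions counted for this class the median correction is -3.6 kcal/mol, four in five from -3.9 kcal/mol to -3.3 kcal/mol. A margin of 0.3 kcal/mol around the electronic barrier less 3.6 kcal/mol took in at least four in five of these reactions: keep it for a further reaction. 44.3 kcal/mol less 3.6 kcal/mol leaves 40.7 kcal/mol; computed: 40.5 kcal/mol; the gap, 0.2 kcal/mol, lies inside the margin. With the geometries unchanged, a better level, ωB97M-V/def2-TZVP, gives this step an electronic barrier of 32.9 kcal/mol.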